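What do people actually mean by "the barrier" for `Clc1cccc([N:5]=[N+:1]=[N-:9])c1.CS(=O)(=O)/[CH:4]=[CH:8]/C>>CS(=O)(=O)[C@H:4]1[N:9]=[N:1][N:5](c2cccc(Cl)c2)[C@@H:8]1C`?

Good question, and we begin with the bonds. N5-C8 has to form, and N9-C4 has to form in the same step. C8-C4 drops to a single bond, and so does N1-N5. Read the labels with care. N5 is the azide nitrogen that carries the chlorophenyl ring, N9 is the nitrogen at the other end of the azide chain, and N1 stands between them. On the alkene, C4 carries the methylsulfonyl group and C8 carries the methyl group. N5 therefore joins the carbon bearing the methyl group, and N9 joins the carbon bearing the sulfur. The product holds a five-membered ring of three nitrogens and two carbons.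

As drawn, from left to right, this step is a 1,3-dipolar cycloaddition of an azide to an alkene.

Now to your question, which has several parts. Between those two ends lies one saddle point with one geometry. How high does it stand? If that geometry stays as it is and only the method for the energy changes, does the height stay the same? And where does the step lead?

A barrier needs a frame before it means anything. The setting, unless another is named: electronic energy, ωB97M-V/def2-TZVP//B3LYP-D3(BJ)/def2-SVP, the gas phase, with a barrier measured from the separated molecules. For this step the calculation arrives at an 18.4 kcal/mol barrier at ωB97M-V/def2-TZVP//B3LYP-D3(BJ)/def2-SVP in the gas phase, in electronic energy, above the separated molecules.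

Now hold the structures still and change only the way the energy is worked out. Side by side, keeping the structures of the saddle point and of the minima on both sides as B3LYP-D3(BJ)/def2-SVP gave them, the barrier in electronic energy above the separated molecules in the gas phase is 11.2 kcal/mol at B3LYP-D3(BJ)/def2-SVP, 15.7 kcal/mol at B3LYP-D3(BJ)/def2-TZVP, 16.2 kcal/mol at M06-2X/6-31G(d), 16.0 kcal/mol at ωB97X-D/def2-SVP and 18.4 kcal/mol at ωB97M-V/def2-TZVP. All five belong to one and the same saddle point.

Next, set three of them against the level that produced the geometries. Begin with one pairing: in electronic energy in the gas phase, the change from B3LYP-D3(BJ)/def2-SVP to B3LYP-D3(BJ)/def2-TZVP//B3LYP-D3(BJ)/def2-SVP raises the barrier, counted from the separated molecules, by 4.5 kcal/mol. In a second pairing, in electronic energy in the gas phase, the change from B3LYP-D3(BJ)/def2-SVP to M06-2X/6-31G(d)//B3LYP-D3(BJ)/def2-SVP raises the barrier, counted from the separated molecules, by 5.0 kcal/mol. And in a third, in electronic energy in the gas phase, the change from B3LYP-D3(BJ)/def2-SVP to ωB97X-D/def2-SVP//B3LYP-D3(BJ)/def2-SVP raises the barrier, counted from the separated molecules, by 4.8 kcal/mol.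

That leaves the far side of the saddle point, the product. The step shows a -20.0 kcal/mol reaction energy at B3LYP-D3(BJ)/def2-SVP in the gas phase, in electronic energy, between the minima at the two ends of the path. It also shows a -23.6 kcal/mol reaction energy at ωB97M-V/def2-TZVP//B3LYP-D3(BJ)/def2-SVP in the gas phase, in electronic energy, between the minima at the two ends of the path.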